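`C[C:4](C)=[CH:2]Br.C[C:8](=[O:6])[O:9][OH:10]>>C[C:4]1(C)[C@@H:2](Br)[O:10]1.C[C:8]([OH:6])=[O:9]`

`C[C:4](C)=[CH:2]CC#N.C[C:8](=[O:6])[O:9][OH:10]>>C[C:4]1(C)[C@@H:2](CC#N)[O:10]1.C[C:8]([OH:6])=[O:9]`

The two reactions shown share their class: either one, taken from left to right as drawn, is an epoxidation of an alkene by a peracid (the Prilezhaev reaction).

The bromo member and the cyanomethyl member have the same oxidant on the left-hand side, peroxyacetic acid, in which C8 bears O6 as its carbonyl oxygen and is joined through O9 to O10, the oxygen that carries H10. Beside it stands an alkene with a C4-C2 double bond and two methyl groups on C4. The right-hand side of each reaction holds an epoxide, a three-membered ring of two carbons and one oxygen, and acetic acid. Three bonds stand there that the left-hand side lacks: C4-O10, C2-O10 and H10-O6. Two are gone: O10-H10 and O10-O9. C4-C2 drops to a single bond, C8-O6 drops to a single bond, and O9-C8 rises to a double bond. The one group that is changed stands on C2, an atom whose bonds change, on both sides: an alkene carbon on the left, a ring carbon on the right. In the bromo member C2 bears a bromine atom. In the cyanomethyl member C2 bears a methylene carbon, and the cyano group stands on that methylene carbon, one atom away from C2.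

Reaction energies are ranked with their signs, the more negative being the lower, and not ranked at 1.0 kcal/mol or less apart; the four numbers rest on the structures optimised at B3LYP-D3(BJ)/def2-SVP, on which the harmonic frequencies are computed at the same level; the reaction energies compared come from the single level B3LYP-D3(BJ)/def2-SVP, for the gas phase; right-hand side less left-hand side, taken between the separate, relaxed molecules of the two sides: that is either member's reaction energy; in the zero-point-corrected energy each molecule's electronic energy is raised by the zero-point energy of its harmonic vibrations. Taken in electronic energy, the reaction energy is -50.3 kcal/mol in the bromo member's case and -51.5 kcal/mol in the cyanomethyl member's; the cyanomethyl member's reaction energy is the lower of the two, by 1.2 kcal/mol. The bromo member has a reaction energy of -49.2 kcal/mol in the zero-point-corrected energy, the cyanomethyl member one of -50.4 kcal/mol: a difference of 1.2 kcal/mol, and the cyanomethyl member lies lower. The difference, the cyanomethyl member's reaction energy less the bromo member's, is what a formal exchange would cost or give: the cyanomethyl member's reaction forwards together with the bromo member's backwards. The bromo member's reaction energy shifts by +1.1 kcal/mol between electronic energy and the zero-point-corrected energy; the cyanomethyl member's shifts by +1.1 kcal/mol; the difference is -1.2 kcal/mol both times: unchanged to the tenth. From 412 reactions of this class 570 pairs were formed and counted: the median sizes are 1.5 kcal/mol for the shift of a reaction energy and 0.1 kcal/mol for the change of a difference; in eight pairs out of ten the change stays at 0.2 kcal/mol or less; for the 314 pairs that can be ranked in electronic energy, the ranking in the zero-point-corrected energy is the same in 288, reversed in none and too close to call in 26; this pair was itself counted. For one more pair from the class, the difference in the zero-point-corrected energy can be put equal to the one in electronic energy, a rule that is off by 0.2 kcal/mol or less eight times out of ten; of the 314 ranked pairs the ranking survives in 288; for a single reaction energy the median shift is 1.5 kcal/mol, two times the difference's 0.1 kcal/mol or more; what is measured is the change of the kind of energy, not the error of the harmonic treatment. In this pair the difference is the same to the tenth at both settings, within the rule's 0.2 kcal/mol; the cyanomethyl member stays the lower member, in electronic energy and in the zero-point-corrected energy.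

How often such an estimate holds was counted on some computed cases of the class; for further cases it may hold less often.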